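The question is what barrier the step `CC[C:6](/[CH:1]=[N:9]/c1cccc(Cl)c1)=[N+:5]=[N-:2]>>CC[c:6]1[cH:1][n:9](-c2cccc(Cl)c2)[n:2][n:5]1` has and where on its path the transition state stands.

A forecaster working blind could see the two structures, the bonds that change, the level, the medium and what was asked, but it could see no number of the calculation. The step drawn here, read from left to right, is a ring closure of an alpha-diazoimine to a 1,2,3-triazole. In the drawn reactant, C6 carries the ethyl group and the diazo unit, with N5 bonded to C6 and N2 at the open end. C6 is also joined to C1, and C1 is double-bonded to N9, which bears the aryl ring with its meta chlorine. In the product C6, C1, N9, N2 and N5 form a five-membered ring, and N9-N2 is the new bond that closes it. The bonds C1-C6, N9-C1 and N5-N2 lie in that ring as well.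

The forecaster pictured N9 as the nucleophilic end of the chain and N2 as the electrophilic end. It reasoned that N9 would swing toward N2 while the electrons of the chain redistributed into the ring. It thought that only a rotation about C1-C6 and a bending of the diazo group would be needed. The forecaster judged that the meta chlorine would lower the nucleophilicity of N9 slightly. It judged that the ethyl group on C6 would keep N2 electrophilic enough. The forecaster concluded that these effects would balance into one estimate of the barrier. The forecaster reasoned that the product should lie far below the reactant because a high-energy diazo unit would become a stable ring. It expected an early transition state because the new bond would form between two atoms already tethered in one conjugated chain. It expected N9-N2 to be still long at the saddle point, with delocalization over the ring only beginning.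

The energies come next. Here the level is ωB97M-V/def2-TZVP//B3LYP-D3(BJ)/def2-SVP in the gas phase, energies are told in electronic energy and a barrier is measured from the minimum at the reactant end of the path, save where something else is named. The path has a single stage. For the whole step the calculation gives a -24.8 kcal/mol reaction energy in electronic energy between the minima at the two ends of the path at ωB97M-V/def2-TZVP//B3LYP-D3(BJ)/def2-SVP in the gas phase. A change of medium is worth testing before the barrier itself. Going from the gas phase to a conductor-like polarizable continuum model of acetonitrile at B3LYP-D3(BJ)/def2-SVP, in electronic energy, moves the barrier, counted from the minimum at the reactant end of the path, by 0.9 kcal/mol: the two values count as about the same. Going from the gas phase to the SMD (solvation model based on density) continuum model of toluene at B3LYP-D3(BJ)/def2-SVP, in electronic energy, moves the barrier, counted from the minimum at the reactant end of the path, by 0.2 kcal/mol: the two values count as about the same. Level after level on the same structures (the saddle point and the minima on both sides, from B3LYP-D3(BJ)/def2-SVP), the barrier in electronic energy above the minimum at the reactant end of the path in the gas phase reads 7.1 kcal/mol at B3LYP-D3(BJ)/def2-SVP, 11.0 kcal/mol at M06-2X/6-311+G(d,p), 10.0 kcal/mol at M06-2X/6-31G(d), 9.4 kcal/mol at ωB97X-D/6-311+G(d,p) and 9.2 kcal/mol at ωB97M-V/def2-TZVP. The blind forecast of 12.0 kcal/mol for the barrier in electronic energy above the minimum at the reactant end of the path at ωB97M-V/def2-TZVP//B3LYP-D3(BJ)/def2-SVP in the gas phase turned out 2.8 kcal/mol too high.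

The geometry of the ring closure is the other question. In the closed ring the calculation has N9-N2 at 1.35 Å at the product end of the path. Against this stands N9-N2 at 2.29 Å at the transition state. The forecast of 2.15 Å for N9-N2 turned out 0.14 Å too short, which counts as a hit.

Now the bond orders. By bond order is meant the Wiberg bond order in the IAO basis, by charge the IAO charge, at B3LYP-D3(BJ)/def2-SVP. Inside the ring, the optimised structure shows a bond order of 1.24 for C1-C6 at the transition state, a bond order of 1.62 for N9-C1 and a bond order of 2.23 for N5-N2. The new bond shows a bond order of 0.30 for N9-N2, and N9-N2 stands at 20% of its change in bond order. On the place of the saddle point along the path, the blind forecast that the transition state would be early holds: the saddle point is early.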